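What can be trusted before any calculation? Only the drawings, so begin there. In `C1C[N+:2]([O-:3])=[CH:9]C1`, N2 carries O3 and is double-bonded to C9. N2 and C9 both belong to a ring of five atoms, and C9 bears one hydrogen and one ring methylene. O3 bears nothing else. In `CC(C)OC[C:4]#[CH:7]`, C7 is the terminal alkyne carbon with its hydrogen, while C4 carries the methylene that leads on to the isopropyl ether oxygen.

Which atoms can pair up? There are two ways, and two bonds form on each. The path named substituted carbon at oxygen is `C1C[N+:2]([O-:3])=[CH:9]C1.CC(C)OC[C:4]#[CH:7]>>CC(C)OC[C:4]1=[CH:7][C@@H:9]2CCC[N:2]2[O:3]1`, where C9-C7 and O3-C4 form. The path named substituted carbon at carbon is `C1C[N+:2]([O-:3])=[CH:9]C1.CC(C)OC[C:4]#[CH:7]>>CC(C)OC[C:4]1=[CH:7][O:3][N:2]2CCC[C@H:9]21`, where C9-C4 and O3-C7 form. On both, C9-N2 drops to a single bond, C4-C7 drops to a double bond, and the reacting atoms form a ring of five atoms at the transition state.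

What might one expect from these drawings alone? The forecaster judged C9 to be the more encumbered end of the dipole because of its ring substituent. It reasoned that the bare O3 should take C4 and that C9 should take the unsubstituted C7. The forecaster argued that the alkoxymethyl group would perturb the alkyne only weakly. It thought that C9 would prefer the more nucleophilic terminal carbon. The forecaster expected that the substituted carbon at oxygen path would have the lower barrier.

Energies now enter: the level is ωB97M-V/def2-TZVP//B3LYP-D3(BJ)/def2-SVP in the gas phase, the energies are given in electronic energy and a barrier is counted from the separated molecules, unless something else is named. The blind forecast that the substituted carbon at oxygen path would have the lower barrier does not hold: the barrier in electronic energy above the separated molecules at ωB97M-V/def2-TZVP//B3LYP-D3(BJ)/def2-SVP in the gas phase on the substituted carbon at oxygen path, 10.9 kcal/mol, and that on the substituted carbon at carbon path, 11.3 kcal/mol, are about the same.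

How wide is the gap between the two? The barrier in electronic energy above the separated molecules at ωB97M-V/def2-TZVP//B3LYP-D3(BJ)/def2-SVP in the gas phase of the substituted carbon at carbon path and that of the substituted carbon at oxygen path lie 0.4 kcal/mol apart, which counts as about the same. The substituted carbon at oxygen path and the substituted carbon at carbon path lie too close to name a winner.

That leaves the structures of the two saddle points to examine. The bond orders are of Wiberg's kind, in the IAO basis and the charges are IAO charges, at B3LYP-D3(BJ)/def2-SVP. Two bonds are in play on each path, so two figures are needed for each. C9-C7 has covered 36% of the way to its product bond order at the transition state of the substituted carbon at oxygen path, and O3-C4 has covered 27% of the way to its product bond order. The rival transition state needs the same two figures. C9-C4 has covered 33% of the way to its product bond order at the transition state of the substituted carbon at carbon path, and O3-C7 has covered 31% of the way to its product bond order. Do those two figures count as different? At the transition state of the substituted carbon at carbon path, C9-C4 and O3-C7 are about equally far along. And where do the saddle points stand along their paths? The transition state is early in both paths.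

Can the charges tell the two apart? Take the atoms of the nitrone, beginning with its carbon: the charge on C9 at the transition state of the substituted carbon at oxygen path, -0.03 e, and that at the transition state of the substituted carbon at carbon path, -0.03 e, are about the same. Its oxygen is the next atom to check: the charge on O3 at the transition state of the substituted carbon at oxygen path, -0.44 e, is more negative than that at the transition state of the substituted carbon at carbon path, -0.41 e. The alkyne carbons remain, and each path needs its own pair of figures. Here the calculation has a charge of -0.29 e on C7 at the transition state of the substituted carbon at oxygen path beside a charge of 0.01 e on C4. The rival saddle point has a charge of -0.14 e on C4 at the transition state of the substituted carbon at carbon path beside a charge of -0.15 e on C7.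

One further check on the barriers remains: the barrier in electronic energy above the separated molecules at B3LYP-D3(BJ)/def2-SVP in the gas phase on the substituted carbon at oxygen path, 6.1 kcal/mol, and that on the substituted carbon at carbon path, 5.8 kcal/mol, are about the same. And what of the two products, `CC(C)OCC1=C[C@@H]2CCCN2O1` and `CC(C)OCC1=CON2CCC[C@@H]12`? The reaction energy in electronic energy between the separate, relaxed molecules of the two sides at ωB97M-V/def2-TZVP//B3LYP-D3(BJ)/def2-SVP in the gas phase on the substituted carbon at oxygen path, -52.4 kcal/mol, and that on the substituted carbon at carbon path, -51.7 kcal/mol, are about the same.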